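How high is the barrier of the following step? `[Au+:2]<-1(<-[C:3]2N(c3c(C(C)C)cccc3C(C)C)C=CN2c2c(C(C)C)cccc2C(C)C)<-[C:7](#[CH:8]1)C[NH:1][C:5](Cn1c(c2c(cccc2)c(O)n1)=[O:6])=[O:4]>>[Au:2](/[CH:8]=[C:7]1/[O:4][C:5](Cn2c(=[O:6])c3ccccc3c(O)n2)=[NH+:1]C1)<-[C:3]1N(C=CN1c1c(cccc1C(C)C)C(C)C)c1c(cccc1C(C)C)C(C)C`

The origin of both energies and geometries is OrbMol v2, a neural network potential. The labels in the drawing mark the atoms followed here. The step is the closure of a five-membered ring by an amide oxygen on a gold-bound alkyne. The alkyne is terminal: C8 bears hydrogen, and C7 bears a methylene group attached to the amide nitrogen, which carries H1. An arrow marks a ligand atom that lends electrons to the metal, and arrows from neighbouring carbons stand together for one side-on hold. At the start Au2 holds a bis(diisopropylphenyl) imidazolylidene carbene, and the alkyne C7-C8 occupies the other site on the metal. The complex bears a single positive charge, and no counterion was included. The amide carbon C5 bears O4 and a further methylene group, which leads to a ring nitrogen of a fused bicycle: a benzene ring joined to a six-membered ring with adjacent nitrogens, a hydroxyl group and the carbonyl oxygen O6. In the drawing C7-O4 forms while Au2-C7 breaks. The new ring contains C7, O4, C5, the amide nitrogen and the methylene carbon.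

How far has the new bond formed at the top? C7-O4 is 2.02 Å at the top and 1.48 Å at the finish. Au2-C7 stands at 2.65 Å at the top, against 2.28 Å at the outset and 2.87 Å at the finish. What becomes of the gold at C8? Au2-C8 runs from 2.20 Å at the outset to 2.10 Å at the top and to 2.05 Å at the finish, and the angle Au2-C8-C7 reads 101° at the top, against 78° at the outset and 116° at the finish. How do the reacting groups respond? C8-C7 moves from 1.22 Å through 1.25 Å at the top to 1.31 Å, and O4-C5 passes from 1.21 Å at the outset to 1.24 Å at the top and to 1.29 Å at the finish. Does the contact between the amide hydrogen and the carbonyl oxygen persist? At the outset the contact H1···O6 is 2.0 Å, at the top 1.9 Å, at the finish 1.9 Å.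

OrbMol v2 was fitted to ωB97M-V/def2-TZVPD, and a small network taught at that level on similar steps corrected its electronic energies. The energies of the three points remain. Barriers count from the starting minimum, as gas-phase electronic energy. The step passes through a saddle point 7.5 kcal/mol above the start. The barrier rests on one initial conformer. The end lies 2.9 kcal/mol below the start. The finish then faces an activation barrier of 10.4 kcal/mol for the way back.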